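`[Au+:4]<-1(<-[C:2](#[C:3]1C)c1c([NH2:5])nc(nc1)Nc1ccc(cc1C)Oc1ccc(cc1)Cl)<-[P:1](C)(C)c1ccccc1`

Start with the groups next to the gold atom Au4 in this step: `[Au+:4]<-1(<-[C:2](#[C:3]1C)c1c([NH2:5])nc(nc1)Nc1ccc(cc1C)Oc1ccc(cc1)Cl)<-[P:1](C)(C)c1ccccc1>>[Au:4](<-[P:1](C)(c1ccccc1)C)[C:2]1=[C:3]([NH2+:5]c2nc(Nc3ccc(cc3C)Oc3ccc(Cl)cc3)ncc12)C`. Arrows mark ligand atoms that lend electrons to the metal, and neighbouring carbons with arrows are held side-on as one unit. What does the metal hold? In the starting complex Au4 bears dimethylphenylphosphine, and its other partner is the alkyne C2-C3. You will find a pyrimidine ring on C2, a methyl group on C3, and the amino nitrogen N5 on the ring carbon beside the one holding C2. The step is the closure of a five-membered ring by a neighbouring heteroatom on a gold-bound alkyne. As the drawing has it, C3-N5 forms while Au4-C3 breaks. Both geometries and energies were obtained with OrbMol v2 (a neural network potential). The system holds one positive charge, and no counterion was included.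

The forecaster was given the drawing, the kind of step, the method and a note on the starting form, and no number. The forecaster placed the gold side-on on the alkyne, with Au4 about equally near C2 and C3, and judged that the methyl helped C3 carry positive charge, which favoured attack there. The closure struck the forecaster as endo and strained, for N5 had to reach across the ring edge to a carbon held nearly linear. The forecaster rated N5 a poor nucleophile, its lone pair delocalised into the electron-poor pyrimidine and sacrificed on attack. The forecaster counted the phosphine as a fairly strong donor that damped the alkyne somewhat yet supported the vinyl gold product. The forecaster mistook the new ring for aromatic, which it is not while N5 is tetrahedral with no lone pair, and reasoned that this ring and the gold-carbon bond helped the product, but judged that the charge left on an acidic ammonium nitrogen, with nothing nearby to relieve it, made the step uphill. From that the forecaster pictured a moderately late saddle, with gold slipping from C3 toward C2.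

Now for the calculation. OrbMol v2 approximates ωB97M-V/def2-TZVPD; a small network trained at this level on similar steps corrected its electronic energies. The electronic energies hold no zero-point energy. The zero is the first minimum, in gas-phase electronic energy. The step opens with a climb of 21.5 kcal/mol to the saddle point. One starting conformer lies behind the barrier. The forecast of 21.0 kcal/mol for the barrier came out 0.5 kcal/mol too low. The step ends 2.3 kcal/mol above its start. The guess for end minus start, 9.0 kcal/mol, came out 6.7 kcal/mol too high.

What about the bonds themselves? C3-N5 goes from 2.24 Å at the transition state to 1.52 Å in the product form. The forecast of 1.93 Å for C3-N5 at the saddle point was 0.31 Å too short. Au4-C3 is 2.76 Å at the transition state, against 2.21 Å in the reactant form and 3.06 Å in the product form. For Au4-C3 at the saddle the guess stood at 2.80 Å, 0.04 Å too long. And what do the gold and the alkyne do along the way? In the reactant form Au4-C2 is 2.40 Å, at the saddle point 2.10 Å, in the product form 2.07 Å. C2-C3 measures 1.27 Å at the saddle, against 1.23 Å in the reactant form and 1.34 Å in the product form. The angle Au4-C2-C3 reads 108° in the transition structure, against 66° in the reactant form and 127° in the product form. At the saddle point the angle P1-Au4-C2 is 177°, in the product form 179°.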